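Which bonds change when this azide meets this alkyne, and how high is the barrier?

Start with the ring of five reacting atoms at the transition state of the reaction `COC[N:1]=[N+:5]=[N-:3].COB(OC)[C:9]#[CH:7]>>COC[n:1]1[n:5][n:3][c:9](B(OC)OC)[cH:7]1`. Three of those atoms are the nitrogens of the azide chain, N1, N5 and N3, and the other two are the alkyne carbons, C9 and C7. Now take each reactant in turn. In the azide `COC[N:1]=[N+:5]=[N-:3]`, N1 carries the methoxymethyl group, N5 is the middle nitrogen with the formal plus charge, and N3 is the end nitrogen with the formal minus charge and no substituent. In the alkyne `[CH:7]#[C:9]B(OC)OC`, C9 carries boron, the boron carries two methoxy groups, and C7 is the terminal carbon with the one hydrogen.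

The chain has two ends, N1 and N3, and the alkyne has two carbons, so two new bonds can close a ring. The product `COC[n:1]1[cH:7][c:9](B(OC)OC)[n:3][n:5]1` tells us which end goes to which carbon: N1-C7 forms, and N3-C9 forms. That pairing puts the boron on the ring carbon next to N3 and the hydrogen on the ring carbon next to N1. The product is a five-membered ring of three nitrogens and two carbons, with the methoxymethyl group still on N1 and the boron still on C9. N1-N5 and N5-N3 are double bonds as drawn in the azide, C7-C9 is a triple bond as drawn in the alkyne, and all three end up as bonds of the ring. Every atom of both reactants is kept in the product, and the formal charges of the azide are gone from the drawing.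

With the bonds sorted out, we can turn to the height of the climb.

Energies are electronic, at B3LYP-D3(BJ)/def2-SVP; the barrier is counted from the complex of the two partners; each number in a solvent rests on single points at the gas-phase geometries and is set against the gas phase; 0.5 kcal/mol or less counts as about the same.

The calculation finds a barrier of 17.7 kcal/mol in the gas phase.

With the conductor-like model, acetonitrile raises the barrier by 0.5 kcal/mol; toluene raises it by 0.3 kcal/mol: both count as about the same as in the gas phase.

With SMD, acetonitrile leaves the barrier unchanged to the tenth of a kcal/mol; toluene lowers it by 0.4 kcal/mol: both count as about the same as in the gas phase.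

Between the conductor-like model and SMD the barrier differs most for toluene: by 0.7 kcal/mol, SMD's being the lower.

By charge is meant the IAO charge.

The labelled atoms are N1, N5 and N3 of the azide chain and C7 and C9 of the alkyne; N1-C7 and N3-C9 are the new bonds, and N1-N5, N5-N3 and C7-C9 are the multiple bonds of the reactants that become ring bonds of the product.

Signs aside, the labelled atoms bear 0.28 e less charge at the transition state than at the reactant end of the path.

In every 100 steps computed alike whose labelled atoms bear over 0.10 e less charge, signs aside, at the transition state, acetonitrile in the conductor-like model lowers the barrier in 31, raises it in 34 and leaves it about the same in 35: this step belongs to the 35 with about the same barrier; in SMD acetonitrile leaves this step's barrier about the same.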